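`n1[cH:4][c:1]([c:9](cc1)[CH3:3])-[c:8]1[n:5](c2c(cccc2)[n:2]1)[CH2:7]c1c2c([nH]c(c1)=O)c(c(cc2)F)F`
`Cc1c(=O)[nH][n:11][c:12](-[c:18]2[cH:16]cc(NC(c3nn(c4c3cccc4)C3CCN(C(NC(C)(C)C)=O)CC3)=O)c[c:14]2[CH2:15]C)[c:13]1[CH3:17]`

I start at the bond that turns, C1-C8 in `n1[cH:4][c:1]([c:9](cc1)[CH3:3])-[c:8]1[n:5](c2c(cccc2)[n:2]1)[CH2:7]c1c2c([nH]c(c1)=O)c(c(cc2)F)F`, case A. It joins a pyridine ring to the five-membered ring of a benzimidazole. I set that beside C18-C12 in `Cc1c(=O)[nH][n:11][c:12](-[c:18]2[cH:16]cc(NC(c3nn(c4c3cccc4)C3CCN(C(NC(C)(C)C)=O)CC3)=O)c[c:14]2[CH2:15]C)[c:13]1[CH3:17]`, case B. That bond joins a benzene ring to a pyridazinone ring, both six-membered. In each the step is a biaryl-type turn through the plane. I see one thing alike: each axis is a single bond between aromatic ring carbons. Energies and geometries were computed with a neural network potential named OrbMol v2. I see one thing that differs: case A has a five-membered ring at its axis, and case B has only six-membered rings there.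

I walk round case A first. Around C1-C8 of case A, C4 bears a hydrogen, C9 bears a methyl group, N2 is bare and N5 bears a methylene carbon. The carbon on N5 leads on to a difluoroquinolinone. Now I turn the pyridine ring in my head. Going through the plane brings C9 of case A past N2 and C4 past N5. I go to the energies. Gas-phase electronic energy is meant, counted from the starting form. I get a saddle point 6.6 kcal/mol above the start for case A. Each barrier comes from one starting conformer only. I follow the turn next. At the top of the barrier the twist about C1-C8 of case A comes to 4°; it is about 55° in the starting form and about 50° in the final form. The torsion angle C9-C1-C8-N5 of case A measures 175° at the top of the barrier. I look at both edges. On the edge where C9 of case A faces N2, the closest contact at the top of the barrier is H3···N2 at 2.50 Å. Where C4 of case A passes N5, the nearest approach is H4···H7 at 1.86 Å. I check the bond and one angle at its end. C1-C8 of case A reads 1.48 Å at the top of the barrier, against 1.48 Å in the starting form and 1.47 Å in the final form. In the starting form the angle C1-C8-N2 of case A is 125°, at the top of the barrier 122°, in the final form 125°. I compare the ends. End minus start of case A is 0.3 kcal/mol, too little to call one the lower.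

I do the same walk for case B. Of the four atoms beside the axis of case B, C14 bears a methylene carbon, C16 bears a hydrogen, C13 bears a methyl group and N11 is bare. The methylene carbon belongs to an ethyl group. An amide nitrogen sits on the ring carbon para to C18. N11 is bonded to the ring nitrogen that bears hydrogen. I turn the benzene ring this time. In the flat form of case B C14 lines up with N11, and C16 with C13. I read a climb of 12.9 kcal/mol to the saddle point for case B. In the starting form the angle between the two ring planes of case B is about 70°, at the top of the barrier 2°, in the final form about 65°. At the top of the barrier the torsion angle C14-C18-C12-C13 of case B comes to -177°. Again I look at both edges. On the edge where C14 of case B faces N11, the closest contact at the top of the barrier is H15···N11 at 2.27 Å. Where C16 of case B passes C13, the nearest approach is H16···H17 at 1.91 Å. Again I check the bond and an angle. C18-C12 of case B is 1.49 Å in the starting form, 1.51 Å at the top of the barrier and 1.49 Å in the final form. In the starting form the angle C16-C18-C12 of case B is 119°, at the top of the barrier 121°, in the final form 119°. I compare the ends here too. The end of case B lies at 0.2 kcal/mol against the start, which counts as level.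

Which barrier stands higher? From case A to case B the barrier goes up by 6.3 kcal/mol. I look back at the drawings, each with its own rings and side chains. These are different molecules, so a gap in barrier need not come from the axis alone. I note the extent of the search as well. A single saddle point was found in each molecule, and others may exist. I add one last line on the numbers. The potential approximates ωB97M-V/def2-TZVPD.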